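Let us start by writing the two molecules on the board: `C[N-:3][N+:1]#[C:5]C(F)(F)F` and `CC[C:6]#[C:7]C`. In the left-hand molecule, N3 carries a methyl group and a formal negative charge, and N1 in the middle carries the formal positive charge. C5 at the other end is triply bonded to N1 and carries a trifluoromethyl group. In the right-hand molecule, C6 and C7 are joined by a triple bond; C6 carries an ethyl group and C7 a methyl group. Each alkyne carbon bears a plain alkyl group, and the two groups differ by one methylene unit.

What has to happen? N3 and C5 are the two ends of a three-atom chain, and each must bond to one alkyne carbon, closing a ring of five atoms. We can pair them in two ways. Path 1 is `C[N-:3][N+:1]#[C:5]C(F)(F)F.CC[C:6]#[C:7]C>>CC[c:6]1[n:3](C)[n:1][c:5](C(F)(F)F)[c:7]1C`: C5-C7 forms and N3-C6 forms. Path 2 is `C[N-:3][N+:1]#[C:5]C(F)(F)F.CC[C:6]#[C:7]C>>CC[c:6]1[c:5](C(F)(F)F)[n:1][n:3](C)[c:7]1C`: C5-C6 forms and N3-C7 forms. Both rings hold the same five atoms, in a different order around the ring.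

What would one expect from the structures alone? The forecaster reasoned that the trifluoromethyl group would make C5 the electrophilic end, and that C5 would seek the alkyne carbon with the larger filled-orbital weight. It argued that ethyl would be marginally the stronger donor, and that this would leave slightly greater weight on C7. The forecaster also reasoned that the trifluoromethyl group on C5 would meet the methyl group on C7 with less contact than the ethyl group on C6. Both arguments would point to path 1, and the forecaster judged that both would be weak. It reasoned that the two donor strengths should be nearly identical, and that the ethyl group could turn its extra carbon away. The forecaster expected that the two barriers would be the same within a small margin, and that the margin would lean toward path 1.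

The level is ωB97M-V/def2-TZVP//B3LYP-D3(BJ)/def2-SVP in the gas phase and the energies are given in electronic energy, unless something else is named; a barrier is counted from the separated molecules. The blind forecast that the two barriers would come out about the same holds: the barrier in electronic energy above the separated molecules at ωB97M-V/def2-TZVP//B3LYP-D3(BJ)/def2-SVP in the gas phase on path 2, 10.0 kcal/mol, and that on path 1, 10.2 kcal/mol, are about the same.

A convention for the board: bond orders are Wiberg bond orders in the IAO basis, at B3LYP-D3(BJ)/def2-SVP. With that agreed, we go to path 1 and its two new bonds: C5-C7 stands at 17% of its change in bond order at the transition state of path 1, and N3-C6 stands at 13% of its change in bond order. At the transition state of path 1, C5-C7 and N3-C6 are about equally far along.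

Path 2 gets the same treatment: C5-C6 stands at 17% of its change in bond order at the transition state of path 2, and N3-C7 stands at 13% of its change in bond order. At the transition state of path 2, C5-C6 and N3-C7 are about equally far along.

As for where the saddle points stand on the path, the transition state is early in both paths. Comparing them as wholes, the two paths are about the same in the mean share of their change in bond order that the two forming bonds have made and the synchronicity, all at the transition state.

Now we write the gap on the board: the barrier in electronic energy above the separated molecules at ωB97M-V/def2-TZVP//B3LYP-D3(BJ)/def2-SVP in the gas phase of path 1 and that of path 2 lie 0.2 kcal/mol apart, which counts as about the same. Path 2 and path 1 lie too close to name a winner.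

Next we turn to the product side of each path: the reaction energy in electronic energy between the separate, relaxed molecules of the two sides at ωB97M-V/def2-TZVP//B3LYP-D3(BJ)/def2-SVP in the gas phase on path 2, -116.3 kcal/mol, and that on path 1, -115.8 kcal/mol, are about the same. One pair of barriers remains for the board: the barrier in electronic energy above the separated molecules at B3LYP-D3(BJ)/def2-SVP in the gas phase on path 2, 5.0 kcal/mol, and that on path 1, 5.3 kcal/mol, are about the same.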